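`[CH:5]#[N+:7][O-:1].C/[CH:4]=[N:9]/c1ccccc1>>C[C@@H:4]1[O:1][N:7]=[CH:5][N:9]1c1ccccc1`

`C=C[C:5]#[N+:7][O-:1].C/[CH:4]=[N:9]/c1ccccc1>>C=C[C:5]1=[N:7][O:1][C@@H:4](C)[N:9]1c1ccccc1`

Each of the two reactions drawn here, read from left to right, is a 1,3-dipolar cycloaddition of a nitrile oxide to an imine.

The single change between the two structures is the group on C5: the hydrogen member carries a hydrogen atom there, the vinyl member a vinyl group. C5 is itself a reacting atom that gains a bond, so the changed group sits directly on the new ring, and the carbon-carbon double bond of the vinyl group stands unchanged in the product as drawn. The nitrile oxide is a chain of three atoms, with a triple bond between C5 and N7, a formal positive charge on N7 and a formal negative charge on O1. The imine partner is the same in both members: C4 carries a methyl group and a hydrogen atom and is double-bonded to N9, which carries a phenyl group. Two bonds form in each reaction: C5-N9 joins the carbon of the nitrile oxide to the imine nitrogen, and O1-C4 joins its oxygen to the imine carbon. The drawing shows no bond that breaks outright; C5-N7 becomes a double bond, and N9-C4 drops to a single bond. Each product is a five-membered ring of O1, N7, C5, N9 and C4, with the phenyl group on N9 and the methyl group on C4.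

The kind of energy and the medium stay the same throughout: electronic energy, in the gas phase; the energies at both levels rest on the geometries optimised at B3LYP-D3(BJ)/def2-SVP; the two barriers have the same kind of zero: the separated molecules; a gap is called only where it is larger than 1.0 kcal/mol. The hydrogen member's barrier stands at 8.0 kcal/mol and the vinyl member's at 3.9 kcal/mol at B3LYP-D3(BJ)/def2-SVP, a gap of 4.1 kcal/mol with the vinyl member as the lower. At ωB97M-V/def2-TZVP the barrier is 11.6 kcal/mol for the hydrogen member and 7.9 kcal/mol for the vinyl member: the vinyl member has the lower barrier, by 3.7 kcal/mol. Between B3LYP-D3(BJ)/def2-SVP and ωB97M-V/def2-TZVP the two barriers move by +3.6 kcal/mol (the hydrogen member) and +4.0 kcal/mol (the vinyl member): the gap (the vinyl member's barrier less the hydrogen member's) goes from -4.1 kcal/mol to -3.7 kcal/mol and so moves by 0.4 kcal/mol. Across 70 counted pairs of 61 reactions in this class, a single barrier moves by a median of 4.0 kcal/mol, the gap of a pair by a median of 0.6 kcal/mol, signs left aside; eight of ten gaps stay within 1.0 kcal/mol; counted over the 59 pairs whose gap is called at B3LYP-D3(BJ)/def2-SVP: the same order at ωB97M-V/def2-TZVP in 45, the other order in 1, too close to call in 13; this pair is among those counted. For a further pair of this class, the gap at B3LYP-D3(BJ)/def2-SVP stands for the gap at ωB97M-V/def2-TZVP, give or take 1.0 kcal/mol in eight cases of ten; a barrier by itself moves by 4.0 kcal/mol in the median, at least twice as far as a gap (0.6 kcal/mol); none of these numbers says how accurate either level is. The gap of this pair moves by 0.4 kcal/mol, which lies within the 1.0 kcal/mol that covers eight cases of ten; the order of the two holds, with the vinyl member the lower at B3LYP-D3(BJ)/def2-SVP as at ωB97M-V/def2-TZVP.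

How often such an estimate holds was counted on some computed cases of the class; for further cases it may hold less often.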